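`C/[N:6]=[N+:1](\C)[N-:3]C(=O)C(F)F.FC(F)[C:2]#[CH:9]`

How far does the group on C2 move the barrier when this nitrogen chain closes a ring onto a terminal alkyne?

Let us begin with what sits on the reacting atoms. The nitrogen partner is the same in all five members: `C/[N:6]=[N+:1](\C)[N-:3]C(=O)C(F)F`. Read along its chain of three nitrogens. N6 carries a methyl group, N1 in the middle carries a methyl group and the formal positive charge, and N3 carries the formal negative charge and the difluoroacetyl group. The alkyne partner has two reacting carbons. C9 is the terminal carbon and bears only a hydrogen, while C2 bears the group that varies. In the difluoromethyl member the alkyne is `C#CC(F)F`, and the whole change is drawn as `C/[N:6]=[N+:1](\C)[N-:3]C(=O)C(F)F.FC(F)[C:2]#[CH:9]>>C[N:6]1[N:1](C)[N:3](C(=O)C(F)F)[CH:9]=[C:2]1C(F)F`.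

Two bonds form, N6-C2 and N3-C9, and the reacting atoms make a ring of five atoms at the transition state. N6-N1 drops to a single bond, and the triple bond C2-C9 is drawn as a double bond in the product. The same bonds change in every member.

Only the alkyne differs. Besides the one above there are `[CH:9]#[C:2]SC`, `[CH:9]#[C:2]C(F)(F)F`, `[CH:9]#[C:2]Br` and `[CH:9]#[C:2]C`, the methylthio, trifluoromethyl, bromo and methyl members. The varied group stands directly on a reacting atom, and in the product it sits on the ring carbon bonded to N6. The drawn structures sort the groups by the atom attached to C2. The difluoromethyl, trifluoromethyl and methyl groups are attached through carbon, and the first two of these carry fluorine. The methylthio group is attached through sulfur, and the bromo member has a lone halogen atom on C2.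

From the structures alone, the forecaster reasoned that the negative charge on N3 would make the nitrogen partner the electron-rich side of the pair. It reasoned that the filled orbital of that partner would lead the interaction. The barrier should therefore fall as the alkyne became electron-poor, since that would lower the alkyne's empty orbital. It should rise as the alkyne became electron-rich. The forecaster expected that the trifluoromethyl group would lower the empty orbital most and give the lowest barrier. The difluoromethyl group should do the same with one fluorine fewer and come next. Bromine should sit in the middle, because its inductive pull would help while its lone pairs would push back. The methylthio group would come second highest as a conjugating donor. The forecaster expected that the methyl group would give the highest barrier as a plain donor with nothing to offer.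

For the energies, what follows is electronic energy at ωB97M-V/def2-TZVP on geometries from B3LYP-D3(BJ)/def2-SVP in the gas phase wherever nothing else is named, with each barrier counted from the separated molecules. Turning to the barriers, the blind forecast that the barriers would rise in the order the trifluoromethyl member, the difluoromethyl member, the bromo member, the methylthio member and the methyl member holds as far as the calculation tells them apart: in rising order of the barrier in electronic energy above the separated molecules at ωB97M-V/def2-TZVP//B3LYP-D3(BJ)/def2-SVP in the gas phase: the trifluoromethyl member, 7.3 kcal/mol; the difluoromethyl member, 8.6 kcal/mol; the bromo member, 11.5 kcal/mol; the methylthio member, 13.1 kcal/mol, and the methyl member, 13.9 kcal/mol, about the same. The series covers a range of 6.6 kcal/mol between the lowest and the highest value of the barrier in electronic energy above the separated molecules at ωB97M-V/def2-TZVP//B3LYP-D3(BJ)/def2-SVP in the gas phase in the series.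

Now the step as a whole: in rising order of the reaction energy in electronic energy between the separate, relaxed molecules of the two sides at ωB97M-V/def2-TZVP//B3LYP-D3(BJ)/def2-SVP in the gas phase: the bromo member, -67.0 kcal/mol, and the trifluoromethyl member, -66.8 kcal/mol, about the same; the difluoromethyl member, -65.7 kcal/mol; the methylthio member, -64.5 kcal/mol; the methyl member, -59.0 kcal/mol. Does the reaction energy go along with the barrier here?

Among the five members, in seven of the eight pairs that differ in both, the lower barrier in electronic energy above the separated molecules at ωB97M-V/def2-TZVP//B3LYP-D3(BJ)/def2-SVP in the gas phase goes with the lower reaction energy between the separate, relaxed molecules of the two sides, in the other one with the higher; in one further pair the barrier differs though the reaction energy does not.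

The transition state itself comes next. For its atoms and bonds, the charges are IAO charges and the bond orders are of Wiberg's kind, in the IAO basis, at B3LYP-D3(BJ)/def2-SVP. In the calculation, the transition state is early in all five members. On average the two forming bonds stand at 31% of their change in bond order at the transition state of the difluoromethyl member, and on average the two forming bonds stand at 32% of their change in bond order at the transition state of the methylthio member. Likewise, on average the two forming bonds stand at 30% of their change in bond order at the transition state of the trifluoromethyl member, on average the two forming bonds stand at 29% of their change in bond order at the transition state of the bromo member, and on average the two forming bonds stand at 31% of their change in bond order at the transition state of the methyl member.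

How evenly do the two forming bonds change? The optimised structures give a synchronicity of 0.94 at the transition state of the difluoromethyl member, a synchronicity of 0.96 at the transition state of the methylthio member and a synchronicity of 0.95 at the transition state of the trifluoromethyl member, then a synchronicity of 0.99 at the transition state of the bromo member and a synchronicity of 0.97 at the transition state of the methyl member. N6-C2 and N3-C9 are about equally far along at the transition state of the bromo member, and at the transition state of the methyl member, N3-C9 and N6-C2 are about equally far along. The methylthio case reads the same way: at the transition state of the methylthio member, N3-C9 and N6-C2 are about equally far along.

One atom remains, the terminal carbon that carries no varied group. At C9, in rising order of the charge on C9 at the transition state: the methyl member, -0.19 e, and the bromo member, -0.18 e, and the methylthio member, -0.17 e, about the same; the difluoromethyl member, -0.13 e, and the trifluoromethyl member, -0.12 e, about the same. Does the charge on C9 at the transition state go along with the barrier?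

Among the five members, in every pair that differs in both, the lower barrier in electronic energy above the separated molecules at ωB97M-V/def2-TZVP//B3LYP-D3(BJ)/def2-SVP in the gas phase goes with the less negative charge on C9 at the transition state; in three further pairs the barrier differs though that charge does not.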